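Look at the reaction as it is drawn: `N#Cc1ccc([C:1]#[N+:5][S-:2])cc1.CS[CH:4]=[CH2:8]>>CS[C@@H:4]1[S:2][N:5]=[C:1](c2ccc(C#N)cc2)[CH2:8]1`. The step drawn here, read from left to right, is a 1,3-dipolar cycloaddition of a nitrile sulfide to an alkene.

What sits on the reacting atoms? Start with the molecule on the left, `N#Cc1ccc([C:1]#[N+:5][S-:2])cc1`. C1 carries a benzene ring, and that ring has a cyano group para to the bond to C1. No atom of that cyano group bears a label, and none of its bonds changes in this step. C1 is joined to N5 by a triple bond, and N5 is joined to S2 by a single bond. N5 bears a formal positive charge and S2 a formal negative charge, and the two ends of this three-atom chain are C1 and S2.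

And the partner, `[CH2:8]=[CH:4]SC`? It is methyl vinyl sulfide. C4 and C8 share the double bond. C4 bears one hydrogen and a methylthio group, whose sulfur is bonded directly to C4. C8 is a methylene end with two hydrogens and no other substituent.

Which atoms meet? As drawn, C1 meets C8, and S2 meets C4. Two bonds form, C1-C8 and S2-C4. C1-N5 drops to a double bond, and C8-C4 drops to a single bond.

What is new in the product, `CS[C@H:4]1[CH2:8][C:1](c2ccc(C#N)cc2)=[N:5][S:2]1`? A five-membered ring of S2, N5, C1, C8 and C4, with both formal charges gone. C1 now bears the aryl ring, C8 and its double bond to N5. C4 is a stereocentre, drawn as one configuration, and bears two sulfur atoms, one hydrogen and C8.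

Electronic energies in the gas phase, barriers from the complex of the two partners; both levels on geometries from B3LYP-D3(BJ)/def2-SVP. Counted from the separated molecules this step's barrier at B3LYP/def2-SVP is 9.5 kcal/mol: the two first bind to a complex 2.9 kcal/mol below them, and it is from that complex that the climb to the saddle point starts; so the barriers here count from it. The depth of the complex is no sharp number here: in a double-zeta basis close partners borrow each other's basis functions, and that lowers both the complex and the transition state by a few kcal/mol against the separated molecules. -1.4 kcal/mol: by so much this step's barrier moves from B3LYP/def2-SVP, 12.4 kcal/mol, to B3LYP-D3(BJ)/def2-SVP, 11.0 kcal/mol. Among the 667 steps of its class computed alike the median move is -2.7 kcal/mol; between -3.8 kcal/mol and -1.2 kcal/mol lie eight of ten: this step lies inside that span. For a next step of this class computed alike: add the class's median to the barrier at B3LYP/def2-SVP and allow for 1.5 kcal/mol: in eight of ten or more of these steps the sum lay that near the barrier at B3LYP-D3(BJ)/def2-SVP. For this step the sum is 9.7 kcal/mol and the barrier at B3LYP-D3(BJ)/def2-SVP 11.0 kcal/mol: 1.3 kcal/mol apart, within the allowance; with nothing added the two barriers lie 1.4 kcal/mol apart; this step is one of the 667 steps counted.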